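`O=c1o[cH:5][cH:9][cH:6][cH:7]1.CNC(=O)[CH:4]=[CH2:3]>>CNC(=O)[C@H:4]1[C@@H:7]2C(=O)O[C@@H:5]([CH:9]=[CH:6]2)[CH2:3]1`

`O=c1o[cH:5][cH:9][cH:6][cH:7]1.Cc1ccc([CH:4]=[CH2:3])cc1>>Cc1ccc([C@H:4]2[C@@H:7]3C(=O)O[C@@H:5]([CH:9]=[CH:6]3)[CH2:3]2)cc1`

Each of the two reactions drawn here, read from left to right, is a Diels-Alder reaction of a 2-pyrone with an alkene.

The single change between the two structures lies on C4 of the alkene: the methylcarbamoyl member carries a methylcarbamoyl group there, and the 4-methylphenyl member a 4-methylphenyl group. The methylcarbamoyl group joins C4 through its carbonyl carbon, which also bears a nitrogen with one methyl group and one hydrogen. The 4-methylphenyl group joins C4 through a benzene ring whose methyl group stands at the position opposite that link. C4 gains a bond in the reaction, and the changed group stands directly on it. The other alkene carbon, C3, is a methylene end in both members.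

The partner of the alkene is the same molecule in both members: the pyrone, a six-membered ring made up of a ring oxygen, a carbonyl carbon and four further carbons. C7 stands next to the carbonyl carbon, C5 next to the ring oxygen, and C6 and C9 lie between them. Two bonds form, C7-C4 and C5-C3, and no bond breaks as drawn. C4-C3, C7-C6 and C9-C5 each drop to a single bond, and C6-C9 rises to a double bond.

Each product is a bridged bicyclic lactone with C5 and C7 as bridgeheads. Three bridges link them: the ring oxygen with the carbonyl carbon, the pair C9 and C6, and the pair C3 and C4, the last of which bears the changed group on C4.

The barriers are given in electronic energy, all of them at B3LYP-D3(BJ)/def2-SVP; gaps of 1.0 kcal/mol or less are left uncalled; no structure is optimised anew in the solvent model: the geometries are the gas-phase ones; both members' barriers are counted from the separated molecules.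

In the gas phase the barrier is 11.1 kcal/mol for the methylcarbamoyl member and 13.3 kcal/mol for the 4-methylphenyl member; the methylcarbamoyl member's is the lower by 2.2 kcal/mol.

In a conductor-like polarizable continuum model of acetonitrile the calculation gives 12.7 kcal/mol for the methylcarbamoyl member and 13.3 kcal/mol for the 4-methylphenyl member; the gap, 0.6 kcal/mol, is too close to call.

The methylcarbamoyl member's barrier moves by +1.6 kcal/mol from the gas phase to the conductor-like model of acetonitrile, the 4-methylphenyl member's by 0.0 kcal/mol; taken as the 4-methylphenyl member's barrier less the methylcarbamoyl member's, the gap is +2.2 kcal/mol in the gas phase and +0.6 kcal/mol in the conductor-like model of acetonitrile, a move of 1.6 kcal/mol.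

Taking the counted pairs of the class together, 178 pairs of 125 reactions, a gap moves by 0.7 kcal/mol in the median where a barrier moves by 0.6 kcal/mol (sizes alone), and by 1.2 kcal/mol or less in eight pairs of ten; 128 of the pairs have a gap that is called in the gas phase: in the conductor-like model of acetonitrile the order is kept in 111 of these, turned round in none and too close to call in 17; this pair is among those counted.

Should a further pair of this class come up, the gap in the gas phase stands for the gap in the conductor-like model of acetonitrile, give or take 1.2 kcal/mol in eight cases of ten; a barrier by itself moves by 0.6 kcal/mol in the median, no further than a gap (0.7 kcal/mol); these numbers are on the change of medium alone, not on how true the continuum model is.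

Here the gap moves by 1.6 kcal/mol, which is beyond the allowance of 1.2 kcal/mol; and the order that is called in the gas phase cannot be called in the conductor-like model of acetonitrile.

How often such an estimate holds was counted on some computed cases of the class; for further cases it may hold less often.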